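At the reacting end of `[CH2:8]=[N+:9]=[N-:2]`, diazomethane, C8 is a methylene carbon with two hydrogens, double-bonded to N9, which bears a formal positive charge and is double-bonded in turn to N2, which bears a formal negative charge. In `CC(C)N(C)[C:6]#[N:7]`, C6 is triple-bonded to N7 and single-bonded to an amine nitrogen that carries a methyl group and an isopropyl group. The product side shows one molecule, `CC(C)N(C)[C:6]1=[N:7][N:2]=[N:9][CH2:8]1`. As drawn, from left to right, this step is a 1,3-dipolar cycloaddition of a diazo compound to a nitrile.

The two open-chain molecules of the left side become a single neutral ring of five atoms, in the sequence C6, N7, N2, N9, C8. Two bonds form: C8-C6 joins the methylene carbon to the nitrile carbon, and N2-N7 joins the terminal nitrogen of the diazo group to the nitrile nitrogen. C8-N9 drops to a single bond, and C6-N7 drops to a double bond. No pair of reacting atoms loses its connection entirely. The formal charges on N9 and N2 are absent from the product, where these two atoms are drawn with a double bond between them. The amine nitrogen stands on the ring at C6, whose ring neighbours are N7 and C8.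

By reaction energy is meant the difference between the separate, relaxed molecules of the two sides; the geometries come from B3LYP-D3(BJ)/def2-SVP and stay the same at both levels; all energies are electronic energies in the gas phase. For this step the calculation gives a reaction energy of -20.8 kcal/mol at M06-2X/def2-TZVP and of -25.1 kcal/mol at ωB97M-V/def2-TZVP: the reaction energy shifts by -4.3 kcal/mol. In this class, with 63 steps counted, the median shift is -4.5 kcal/mol, with eight of ten between -5.3 kcal/mol and -3.9 kcal/mol; this step, one of those counted, lies inside that span. With a further step of this class in hand, take 4.5 kcal/mol off the value at M06-2X/def2-TZVP, and the result estimates that step's reaction energy at ωB97M-V/def2-TZVP, usually to within 0.8 kcal/mol (how far that span reaches from its median); the margin is on the shift between the two levels alone, not on how accurate either level is. For this step the rule yields -20.8 kcal/mol less 4.5 kcal/mol, that is -25.3 kcal/mol; the value computed at ωB97M-V/def2-TZVP is -25.1 kcal/mol; the difference, 0.2 kcal/mol, is inside the margin.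

How often such an estimate holds was counted on some computed cases of the class; for further cases it may hold less often.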